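The bonds to be made and broken are read from the reaction as drawn, `CC/[C:7]([CH:3]=[CH2:8])=[CH:9]/[C:4](C)=[C:2]=O>>CC[C:7]1=[CH:3][CH2:8][C:2](=O)[C:4](C)=[CH:9]1`. The step drawn here, read from left to right, is a six-electron ring closure of a dienylketene to a cyclohexa-2,4-dienone. One bond has to be made, C2-C8, and no pair of bonded atoms comes apart. In the reactant, C2 is the ketene carbon, doubly bonded to its oxygen and to C4. C4 carries a methyl group and is joined by a single bond to C9, which bears one hydrogen and is doubly bonded to C7. C7 carries an ethyl group and a vinyl group, attached through C3 and ending in the methylene C8. As C2-C8 forms, C2-C4 drops to a single bond, C9-C7 drops to a single bond, and C3-C8 drops to a single bond. C4-C9 rises to a double bond, and C7-C3 rises to a double bond. The product carries a new six-membered carbon ring. In it, C2 bears the ketone oxygen and is bonded to C4 and C8, while C8 bears two hydrogens. On geometries from B3LYP-D3(BJ)/def2-SVP throughout: electronic energies in the gas phase, with barriers from the reactant at its lowest located minimum. This step's barrier is 13.1 kcal/mol at M06-2X/def2-TZVP and 12.5 kcal/mol at ωB97M-V/def2-TZVP: it moves by -0.6 kcal/mol. The moves of 127 steps computed alike in its class have the median -0.6 kcal/mol; between -1.1 kcal/mol and -0.4 kcal/mol fall eight of ten moves: this step lies inside that span. The ωB97M-V/def2-TZVP barrier of a next step computed alike is estimated from its M06-2X/def2-TZVP barrier by adding the class's median, and 0.5 kcal/mol is the allowance: for eight of ten or more of the counted steps the allowance was enough. Two distances for this step: 0.6 kcal/mol between its barriers at M06-2X/def2-TZVP and at ωB97M-V/def2-TZVP as they stand, 0.0 kcal/mol once the median is added (12.5 kcal/mol): the latter is within the allowance. This step belongs to the 127 steps counted.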